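`C[N:6]=[C:4]=O.C=[C:2](C)[C:7](=O)O>>C=[C:2](C)[C:4](=O)[N:6](C)[C:7](=O)O`

As drawn, a methyl isocyanate meets methacrylic acid, and the product is an imide-like chain in which the isocyanate unit sits between the alkene carbon and the carboxyl group. Two bonds form, C4-C2 and N6-C7, and one bond breaks, C7-C2.

Partner A is `C=[C:2](C)[C:7](=O)O`, which bears C2 and C7, and partner B is `C[N:6]=[C:4]=O`, which bears C4 and N6. For the starting geometry of these two molecules, at the reactant end of the path the two partners lie side by side in one complex.

In the order reactant end of the path, transition state, product end, the bonds that change have these Wiberg orders (IAO basis, at B3LYP-D3(BJ)/def2-SVP): C4-C2 0.00, 0.36, 0.97; N6-C7 0.00, 0.70, 1.08; C7-C2 1.00, 0.72, 0.00; N6-C4 2.03, 1.45, 1.06.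

N6-C7 joins the isocyanate nitrogen, which carries a methyl group, to the carboxyl carbon; C7-C2 is the link between that carboxyl carbon and the methyl-bearing alkene carbon. In the calculation, among the bonds that form or break the one furthest along at the transition state is N6-C7, which forms, at 65% of its change in bond order; the one least far along is C7-C2, which breaks, at 28%.

C4-C2 ties the central carbon of the isocyanate to the alkene carbon that the carboxyl group leaves. C4-C2 makes up 66% of the stretching of the three forming and breaking bonds in the transition state's imaginary mode (619i cm-1): the largest share.

The IAO charges on the labelled atoms, at B3LYP-D3(BJ)/def2-SVP, in e, again at the reactant end of the path, the transition state and the product end: C2 -0.03, -0.07, 0.00; C7 0.51, 0.53, 0.58; N6 -0.29, -0.18, -0.20; C4 0.48, 0.49, 0.43.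

N6 stands between its methyl group and the cumulated carbon C4 in the drawing. The computed charges show that on the way to the transition state N6 has become more positive by 0.11 e: the largest such shift among the labelled atoms.

The methyl group, the nitrogen, the carbon and the oxygen of the isocyanate make up one partner, and partner B as a whole bears a net charge of +0.17 e at the transition state: it has given up that much negative charge to the other partner.

Added up over the changing bonds that end at one atom, the Wiberg orders at the reactant end of the path, at the transition state and at the product end come to: N6 (N6-C7 and N6-C4): 2.03, 2.15, 2.14, at the transition state neither lowest nor highest by as much as 0.10.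

With the reacting atoms C2, C4, N6 and C7 closed into a ring of four atoms at the transition state, the calculation finds a 60.7 kcal/mol barrier in electronic energy above the separated molecules at ωB97M-V/def2-TZVP//B3LYP-D3(BJ)/def2-SVP in the gas phase.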